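The left side of `N#Cc1cccc([C:6]2=[CH:4][CH2:3][S:5][CH:1]=[CH:7]2)c1>>N#Cc1cccc(/[C:6]([CH:4]=[CH2:3])=[CH:7]/[CH:1]=[S:5])c1` is a six-membered ring holding one sulfur, S5, and the aryl group, a benzene ring with a cyano group meta to the link, sits on C6. On one side S5 is bonded to C3, the methylene of the ring and its one saturated carbon. On the other side S5 is bonded to C1, which carries a hydrogen and is double-bonded to C7. C7 links to C6, and C6 is double-bonded to C4, the neighbour of C3.

As drawn, from left to right, this step is a six-electron ring opening of a 2H-thiopyran, in which the bond from sulfur to the saturated ring carbon breaks, to an open-chain thiocarbonyl compound with a cis middle double bond.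

On the drawing, S5-C3 breaks. S5-C1 rises to a double bond, C3-C4 rises to a double bond and C6-C7 rises to a double bond, while C4-C6 drops to a single bond and C7-C1 drops to a single bond. The aryl group stays on C6, now beside a vinyl group, and the chain ends in a carbon-sulfur double bond.

Anyone holding this ring has questions to put. How high is the saddle point between the two structures? Where does the open chain lie against the ring? And how far do those two figures differ from one level to another?

The saddle point and the minima on both sides were optimised at B3LYP-D3(BJ)/def2-SVP, and each of the other levels here is a single point on those structures. Unless something else is named, an energy here is an electronic energy at B3LYP-D3(BJ)/def2-SVP in the gas phase and a barrier is counted from the reactant at its lowest located minimum. For the ring opening, the calculation has a 23.3 kcal/mol barrier in electronic energy above the reactant at its lowest located minimum at B3LYP-D3(BJ)/def2-SVP in the gas phase. Between the ring and the open chain it has a reaction energy that comes to 15.1 kcal/mol in electronic energy between the reactant and the product, each at its lowest located minimum at B3LYP-D3(BJ)/def2-SVP in the gas phase.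

What does another level make of the same saddle point? Next in line, the ring opening carries a 27.8 kcal/mol barrier in electronic energy above the reactant at its lowest located minimum at PBE0-D3(BJ)/def2-SVP//B3LYP-D3(BJ)/def2-SVP in the gas phase. For the two ends of the step there comes a reaction energy that comes to 20.4 kcal/mol in electronic energy between the reactant and the product, each at its lowest located minimum at PBE0-D3(BJ)/def2-SVP//B3LYP-D3(BJ)/def2-SVP in the gas phase. From B3LYP-D3(BJ)/def2-SVP to PBE0-D3(BJ)/def2-SVP//B3LYP-D3(BJ)/def2-SVP the barrier, counted from the reactant at its lowest located minimum, rises by 4.5 kcal/mol; both barriers are in electronic energy in the gas phase.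

A further single point gives the ring opening a 29.5 kcal/mol barrier in electronic energy above the reactant at its lowest located minimum at ωB97X-D/def2-SVP//B3LYP-D3(BJ)/def2-SVP in the gas phase. The two ends of the step stand at a reaction energy that comes to 19.2 kcal/mol in electronic energy between the reactant and the product, each at its lowest located minimum at ωB97X-D/def2-SVP//B3LYP-D3(BJ)/def2-SVP in the gas phase. From B3LYP-D3(BJ)/def2-SVP to ωB97X-D/def2-SVP//B3LYP-D3(BJ)/def2-SVP the barrier, counted from the reactant at its lowest located minimum, rises by 6.2 kcal/mol; both barriers are in electronic energy in the gas phase.

What comes out once the basis set is changed as well? Here the ring opening carries a 30.5 kcal/mol barrier in electronic energy above the reactant at its lowest located minimum at ωB97X-D/def2-TZVP//B3LYP-D3(BJ)/def2-SVP in the gas phase. The ring and the open chain stand at a reaction energy that comes to 19.1 kcal/mol in electronic energy between the reactant and the product, each at its lowest located minimum at ωB97X-D/def2-TZVP//B3LYP-D3(BJ)/def2-SVP in the gas phase. From B3LYP-D3(BJ)/def2-SVP to ωB97X-D/def2-TZVP//B3LYP-D3(BJ)/def2-SVP the barrier, counted from the reactant at its lowest located minimum, rises by 7.2 kcal/mol; both barriers are in electronic energy in the gas phase.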